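Notes to self on the fork from `C[C:8](=[C:4]=O)[CH:3]=[C:7](C)C`. What sits where: C8 carries a methyl group and is joined to C4, the carbon that also holds the oxygen. C8 is also joined to C3, which bears one hydrogen, and C3 is joined to C7, which carries two methyl groups. The reacting chain reads C4, C8, C3, C7, four carbons in a row, and both paths put those four atoms into the ring of the transition state.

Path 2 is `C[C:8](=[C:4]=O)[CH:3]=[C:7](C)C>>C[C:8]12[C:4](=O)[CH:3]1[C:7]2(C)C`. Two new bonds: C8-C7 forms and C3-C4 forms. The product `C[C:7]1(C)[CH:3]2[C:4](=O)[C:8]21C` has two three-membered rings that share the C8 to C3 edge, with the carbonyl carbon C4 in one ring and C7 in the other.

Path 1 is `C[C:8](=[C:4]=O)[CH:3]=[C:7](C)C>>C[C:8]1=[CH:3][C:7](C)(C)[C:4]1=O`. One new bond only: C7-C4 forms, which joins the two ends of the chain. In the drawing C8-C4 drops to a single bond, C8-C3 rises to a double bond, and C7-C3 drops to a single bond. The product `CC1=CC(C)(C)C1=O` is a four-membered ring with one double bond inside it and the carbonyl group on the ring.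

What one would expect from the structures alone. The forecaster reasoned that closure between the two ends of the four-carbon chain would be the natural fate of this system. It reasoned that the end with two methyl groups would swing onto the carbon next to oxygen by a simple twist, and that the transition state would keep much of its conjugation. The forecaster judged the other route to be a crossed closure that should be awkward, with two bonds to be made at once across the chain. It expected the cost of the doubly ringed product to be felt already at the transition state. The forecaster concluded that the single-bond closure would have the lower barrier by a wide margin.

How far have the bonds come at each saddle point? For that, bond orders are Wiberg bond orders in the IAO basis, at B3LYP-D3(BJ)/def2-SVP. On path 2 the calculation gives that C3-C4 stands at 68% of its change in bond order at the transition state of path 2, and C8-C7 stands at 37% of its change in bond order. As for the sequence, at the transition state of path 2, C3-C4 is further along than C8-C7. The calculation also gives a synchronicity of 0.70 at the transition state of path 2. On path 1, C7-C4 stands at 41% of its change in bond order at the transition state of path 1. By the calculation, the transition state is central in both paths.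

Now the energies: what follows is electronic energy at ωB97M-V/def2-TZVP on geometries from B3LYP-D3(BJ)/def2-SVP in the gas phase wherever nothing else is named, with each barrier counted from the minimum at the reactant end of the path. On the two barriers: the blind forecast that path 1 would have the lower barrier holds: the barrier in electronic energy above the minimum at the reactant end of the path at ωB97M-V/def2-TZVP//B3LYP-D3(BJ)/def2-SVP in the gas phase on path 2, 58.7 kcal/mol, is higher than that on path 1, 30.5 kcal/mol. By the calculation, the barrier in electronic energy above the minimum at the reactant end of the path at ωB97M-V/def2-TZVP//B3LYP-D3(BJ)/def2-SVP in the gas phase of path 2 lies 28.2 kcal/mol above that of path 1. The verdict of the calculation is that path 1 is favoured over path 2, of the paths computed. On the size of that gap: the blind forecast of 30.0 kcal/mol for the gap by which path 1 would lie below the other, both barriers taken in electronic energy above the minimum at the reactant end of the path at ωB97M-V/def2-TZVP//B3LYP-D3(BJ)/def2-SVP in the gas phase, came out 1.8 kcal/mol too large, which counts as a hit. For the two product sides the calculation finds that the reaction energy in electronic energy between the minima at the two ends of the path at ωB97M-V/def2-TZVP//B3LYP-D3(BJ)/def2-SVP in the gas phase on path 1, -2.5 kcal/mol, is lower than that on path 2, 18.1 kcal/mol.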